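Bonds to make and break in `c1ccc(O[C@H:2]2[CH:4]=[CH:3][S:9]2)cc1>>c1ccc(O/[CH:2]=[CH:4]/[CH:3]=[S:9])cc1`: S9-C2 breaks, and it is the one sigma bond drawn as gone.

The step drawn here, read from left to right, is a four-electron ring opening of a 2H-thiete.

The left-hand molecule, `[CH:3]1=[CH:4][C@H:2](Oc2ccccc2)[S:9]1`, is a ring of four atoms, running S9, C2, C4, C3 around it, with the drawn double bond between C3 and C4. The phenoxy group stands on C2, and C2 is also the one stereocentre of the drawing. The right-hand molecule, `[S:9]=[CH:3]/[CH:4]=[CH:2]/Oc1ccccc1`, is an open chain running S9, C3, C4, C2, a thioaldehyde at the S9 end. At the C2 end the phenoxy oxygen makes the chain an enol ether as well. This side has no new sigma bond: every bond on the right joins a pair of atoms already bonded on the left. What differs within those pairs is where the double bonds are drawn. S9-C3 rises to a double bond, the carbon-sulfur double bond of the thioaldehyde. C3-C4 drops to a single bond. C4-C2 rises to a double bond, a new carbon-carbon double bond, drawn with the phenoxy oxygen and C3 on opposite sides of it. C2 is no stereocentre on the right.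

Each reaction energy is the difference between the reactant and the product, each at its lowest located minimum: what the product side has, less what the reactant side has; the geometries, the harmonic frequencies and the energies all come from one level, B3LYP-D3(BJ)/def2-SVP in the gas phase; throughout this class one molecule becomes another; 298.15 K, every species an ideal gas at 1 atm. The electronic reaction energy of this step, -14.1 kcal/mol, becomes -15.4 kcal/mol in free energy: the correction amounts to -1.3 kcal/mol. The entropy term alone comes to -1.7 kcal/mol: as many molecules leave as entered, and what changes is mostly vibration; the rest of the correction, +0.4 kcal/mol, is zero-point energy and thermal enthalpy. Over 14,077 computed steps of every class in which one molecule becomes another (up to 26 non-hydrogen atoms), around a median of 0.0 kcal/mol, four in five of the corrections lie from -1.7 kcal/mol to +2.8 kcal/mol; a step of an unknown class can go by its electronic reaction energy alone, give or take 2.8 kcal/mol. For the 52 steps counted in this class alone the correction has a median of -0.9 kcal/mol and spans -1.5 kcal/mol to -0.2 kcal/mol in four cases of five; this step's own correction lies inside that range. The class's rule gives a further step's reaction energy in free energy as its electronic reaction energy less 0.9 kcal/mol, give or take 0.7 kcal/mol, that range's farthest reach from its median; a margin here is on the correction alone, not on the reaction energy's own accuracy. This step by the coarser rule: -14.1 kcal/mol unchanged, against -15.4 kcal/mol from the calculation, a gap of 1.3 kcal/mol, inside that rule's margin of 2.8 kcal/mol. By the class's rule the estimate is -14.1 kcal/mol less 0.9 kcal/mol, or -15.0 kcal/mol: a gap of 0.4 kcal/mol to the computed -15.4 kcal/mol, inside that rule's margin of 0.7 kcal/mol; here the class's rule comes nearer.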